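Start with what is drawn: `C1CC1[NH2+:6][BH3-:4].C/[N:3]=[CH:7]/CC(F)(F)F>>C1CC1[NH:6][BH2:4].C[NH:3][CH2:7]CC(F)(F)F`. N6 carries a cyclopropyl group, with B4 and H6 on it, and B4 bears H4. In the other molecule N3 carries a methyl group, and C7 bears a methylene that leads to a trifluoromethyl group. The step drawn here, read from left to right, is a transfer of two hydrogens from an amine borane to an imine. What has to change? H6-N6 and B4-H4 break, H6-N3 and H4-C7 form, and C7-N3 drops to a single bond.

What would that cost? The forecaster reasoned that the two neutral partners would line up in a ring-shaped arrangement. It reasoned that they would lose translational freedom in doing so. It thought that two bonds would be partly broken before much of the new bonding was present. The forecaster argued that the trifluoromethyl group would make C7 a better hydride acceptor. And where would the step end? The forecaster expected a clearly downhill reaction. It reasoned that the aminoborane would gain a strong boron-nitrogen pi interaction and that the imine would become a saturated amine.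

How high is the barrier, then, and in which terms? The level is ωB97M-V/def2-TZVP//B3LYP-D3(BJ)/def2-SVP in the gas phase, the energies are given in electronic energy and a barrier is counted from the separated molecules, unless something else is named. The calculation gives a barrier of 13.7 kcal/mol in electronic energy above the separated molecules at ωB97M-V/def2-TZVP//B3LYP-D3(BJ)/def2-SVP in the gas phase. The blind forecast of 23.0 kcal/mol for the barrier in electronic energy above the separated molecules at ωB97M-V/def2-TZVP//B3LYP-D3(BJ)/def2-SVP in the gas phase was 9.3 kcal/mol too high.

Is that one number the barrier? It answers for one kind of energy, and others remain to be asked about. What does zero-point energy do? It turns the figure into a barrier of 12.0 kcal/mol in electronic energy with zero-point energy above the separated molecules at ωB97M-V/def2-TZVP//B3LYP-D3(BJ)/def2-SVP in the gas phase. And enthalpy? Here the calculation holds a barrier of 11.4 kcal/mol in enthalpy above the separated molecules at ωB97M-V/def2-TZVP//B3LYP-D3(BJ)/def2-SVP in the gas phase. Free energy is the next question, and its harmonic form comes to a barrier of 24.9 kcal/mol in free energy (harmonic, 1 atm) above the separated molecules at ωB97M-V/def2-TZVP//B3LYP-D3(BJ)/def2-SVP in the gas phase. The treatment of low modes after Grimme gives each vibration an entropy between that of a harmonic oscillator and that of a free rotor, closer to the rotor the softer the vibration, while zero-point energy and enthalpy stay harmonic. That treatment brings a barrier of 25.6 kcal/mol in free energy (low modes after Grimme, 1 atm) above the separated molecules at ωB97M-V/def2-TZVP//B3LYP-D3(BJ)/def2-SVP in the gas phase. What does the standard state do? The harmonic form then stands at a barrier of 23.0 kcal/mol in free energy (harmonic, 1 M) above the separated molecules at ωB97M-V/def2-TZVP//B3LYP-D3(BJ)/def2-SVP in the gas phase. The low-mode treatment at that state gives a barrier of 23.7 kcal/mol in free energy (low modes after Grimme, 1 M) above the separated molecules at ωB97M-V/def2-TZVP//B3LYP-D3(BJ)/def2-SVP in the gas phase.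

How much of this depends on the method? Keeping the structures of the saddle point and of the minima on both sides as B3LYP-D3(BJ)/def2-SVP gave them, the barrier in electronic energy above the separated molecules in the gas phase is 5.1 kcal/mol at B3LYP-D3(BJ)/def2-SVP, 10.8 kcal/mol at B3LYP-D3(BJ)/def2-TZVP, 12.5 kcal/mol at M06-2X/def2-TZVP, 2.7 kcal/mol at PBE0-D3(BJ)/def2-SVP and 13.7 kcal/mol at ωB97M-V/def2-TZVP. Each of those levels can also be read as a shift. Set against B3LYP-D3(BJ)/def2-SVP, B3LYP-D3(BJ)/def2-TZVP//B3LYP-D3(BJ)/def2-SVP raises the barrier, counted from the separated molecules, by 5.7 kcal/mol; both barriers are in electronic energy in the gas phase. Set against B3LYP-D3(BJ)/def2-SVP, M06-2X/def2-TZVP//B3LYP-D3(BJ)/def2-SVP raises the barrier, counted from the separated molecules, by 7.4 kcal/mol; both barriers are in electronic energy in the gas phase. Set against B3LYP-D3(BJ)/def2-SVP, PBE0-D3(BJ)/def2-SVP//B3LYP-D3(BJ)/def2-SVP lowers the barrier, counted from the separated molecules, by 2.4 kcal/mol; both barriers are in electronic energy in the gas phase.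

Last, what happens once a continuum surrounds the molecules? At B3LYP-D3(BJ)/def2-SVP, in electronic energy, a conductor-like polarizable continuum model of acetonitrile in place of the gas phase raises the barrier, counted from the separated molecules, by 7.3 kcal/mol, and at B3LYP-D3(BJ)/def2-SVP, in electronic energy, the SMD (solvation model based on density) continuum model of acetonitrile in place of the gas phase raises the barrier, counted from the separated molecules, by 7.7 kcal/mol. A second solvent brings two further answers. At B3LYP-D3(BJ)/def2-SVP, in electronic energy, a conductor-like polarizable continuum model of toluene in place of the gas phase raises the barrier, counted from the separated molecules, by 4.0 kcal/mol, and at B3LYP-D3(BJ)/def2-SVP, in electronic energy, the SMD (solvation model based on density) continuum model of toluene in place of the gas phase raises the barrier, counted from the separated molecules, by 3.8 kcal/mol.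

Where does the step lead? The path shows a -20.1 kcal/mol reaction energy in electronic energy between the minima at the two ends of the path at ωB97M-V/def2-TZVP//B3LYP-D3(BJ)/def2-SVP in the gas phase. Its minima also show a -19.5 kcal/mol reaction energy in electronic energy between the minima at the two ends of the path at B3LYP-D3(BJ)/def2-SVP in the gas phase. The step has a -27.9 kcal/mol reaction energy in electronic energy between the separate, relaxed molecules of the two sides at ωB97M-V/def2-TZVP//B3LYP-D3(BJ)/def2-SVP in the gas phase. The blind forecast of -15.0 kcal/mol for the reaction energy in electronic energy between the separate, relaxed molecules of the two sides at ωB97M-V/def2-TZVP//B3LYP-D3(BJ)/def2-SVP in the gas phase was 12.9 kcal/mol too high.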